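`C[CH:2]=[CH2:9].O[CH:5]1O[CH:7]1[OH:8]`

A methyl group sits on C2 of propene, C9 is the methylene end of its double bond, and C5 and C7, the ring carbons of oxirane-2,3-diol, each carry a hydroxyl group and one hydrogen: `C[CH:2]=[CH2:9].O[CH:5]1O[CH:7]1[OH:8]>>C[CH2:2][CH2:9][CH:5](O)O[CH:7]=[O:8]`. The bonds that change in this step: a carbon-carbon bond forms, a carbon-hydrogen bond forms, a carbon-carbon bond breaks, a hydrogen-oxygen bond breaks, a carbon-oxygen single bond becomes a double bond and a carbon-carbon double bond becomes a single bond; the members of its class, steps that start from two molecules, drawn from a public data set and recomputed here, share this pattern. The sorting looks at the changing bonds and at which of them share an atom, at nothing beyond in the molecules; the members hold up to 10 non-hydrogen atoms.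

The diol is a three-membered ring of C5, C7 and one oxygen atom. The hydroxyl group on C7 is the one that reacts: O8-H8 breaks and H8-C2 forms, and the hydrogen of that group now sits on the alkene carbon that carries the methyl group. C5-C7 breaks, and this opens the three-membered ring. C5-C9 forms, joining the methylene end of propene to the ring carbon with the other hydroxyl group. C2-C9 drops to a single bond and C7-O8 rises to a double bond. At the saddle point the reacting atoms form a ring of six atoms: H8, C2, C9, C5, C7, O8. New in the product `C[CH2:2][CH2:9][CH:5](O)O[CH:7]=[O:8]` is an unbranched chain of four carbons ending at C5, which bears the hydroxyl group, one hydrogen and the former ring oxygen. That oxygen links C5 to C7, and C7, with its hydrogen and its double bond to O8, is now the carbon of a formate ester.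

B3LYP-D3(BJ)/def2-SVP for energies, geometries and harmonic frequencies alike, ideal gases at 298.15 K and 1 atm each; in this class two molecules meet at the saddle point, and barriers count from the separated molecules. A free energy of activation holds more than the electronic barrier: the changes in zero-point energy and thermal enthalpy, and the entropy change times minus the temperature. A correction of +10.1 kcal/mol leads from this step's barrier of 38.9 kcal/mol in electronic energy to 49.0 kcal/mol in free energy. Taken alone the entropy term amounts to +12.3 kcal/mol; joining two freely moving molecules into one unit at the saddle point trades translation and rotation for vibration. 67 of this class's steps give a median correction of +9.3 kcal/mol; their middle four fifths span +7.6 kcal/mol to +10.8 kcal/mol; the step told here lies inside that range. On a further step of the class add 9.3 kcal/mol to the electronic barrier and keep a margin of 1.7 kcal/mol: that held in at least four of five counted steps. For this step the sum is 48.2 kcal/mol, the computed barrier 49.0 kcal/mol: a gap of 0.8 kcal/mol, inside the margin. This step's electronic barrier is better taken from ωB97M-V/def2-TZVP, which on the same geometries gives 48.3 kcal/mol.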